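Start with the groups as drawn: `[CH:3]#[N+:5][NH-:8].C[C:7](c1cccs1)=[O:4]>>C[C@@:7]1(c2cccs2)[NH:8][N:5]=[CH:3][O:4]1`. In `C[C:7](=[O:4])c1cccs1`, the carbonyl carbon C7 carries a methyl group and a thiophene ring, joined through the ring carbon next to sulfur, and it is double-bonded to O4. In `[CH:3]#[N+:5][NH-:8]`, C3 is a terminal carbon with one hydrogen, triple-bonded to N5. N5 has the formal plus charge and a single bond to N8, which has one hydrogen and the formal minus charge. The step drawn here, read from left to right, is a 1,3-dipolar cycloaddition of a nitrile imine to a carbonyl group. Two bonds form: C3-O4 joins the carbonyl oxygen to the terminal carbon, and N8-C7 joins the negative nitrogen to the carbonyl carbon. O4-C7 drops to a single bond. New in `C[C@@:7]1(c2cccs2)[NH:8][N:5]=[CH:3][O:4]1` is a five-membered ring, running C7, N8, N5, C3, O4, with no formal charges left. C7 now bears the methyl group, the thiophene ring, O4 and N8, which makes it a stereocentre. C3 now bears its hydrogen and O4 and is double-bonded to N5. The geometries come from B3LYP-D3(BJ)/def2-SVP; the barriers, electronic energies in the gas phase, count from the separated molecules. Between M06-2X/def2-TZVP and ωB97M-V/def2-TZVP this step's barrier moves by -2.1 kcal/mol: from 11.8 kcal/mol to 9.7 kcal/mol. The median move among 60 steps of its class computed alike is -2.3 kcal/mol; the middle eight tenths reach from -3.3 kcal/mol to -1.5 kcal/mol: this step lies inside that span. For a next step of this class computed alike, add the class's median to its barrier at M06-2X/def2-TZVP and allow 1.0 kcal/mol either way for the barrier at ωB97M-V/def2-TZVP: eight of ten or more of the counted steps lay inside. Taken as it is, this step's barrier at M06-2X/def2-TZVP misses the one at ωB97M-V/def2-TZVP by 2.1 kcal/mol; counting the median in, the sum is 9.5 kcal/mol, the distance 0.2 kcal/mol: within the allowance. This step is one of the 60 steps counted.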